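`C[C:6]#[N+:1][N-:4][C:3](C1CCC1)=[CH2:9]`

The bond to make is C6-C9, and no bond is drawn as breaking, as the reaction shows: `C[C:6]#[N+:1][N-:4][C:3](C1CCC1)=[CH2:9]>>C[C:6]1=[N:1][N:4]=[C:3](C2CCC2)[CH2:9]1`. The step drawn here, read from left to right, is a 1,5-electrocyclisation of an N-vinyl nitrile imine.

On the left, C6 carries a methyl group and is drawn triple-bonded to N1, which holds a formal plus charge. N4, next along the chain, holds a formal minus charge and is tied to C3. C3 bears a cyclobutyl ring and the methylene end, C9. The product has a ring of five atoms. Other bonds have to change as drawn: C3-C9 drops to a single bond, N4-C3 rises to a double bond, and C6-N1 drops to a double bond. The methyl group on C6 and the cyclobutyl ring on C3 stay as they are on both sides.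

Three questions are open. How far has the new bond closed at the transition state? Where do the bonds along the chain stand at that point? And does charge pass between the two carbons that meet?

To follow the bonds, note that bond orders are Wiberg bond orders in the IAO basis and charges are IAO charges, at B3LYP-D3(BJ)/def2-SVP. The optimised structure has C6-C9 measuring 2.42 Å at the transition state, on the way to C6-C9 measuring 1.51 Å at the product end of the path. The saddle point also has C6-C9 with a bond order of 0.32 at the transition state. C6-C9 has covered 26% of the way to its product bond order. Along the chain, the same structure shows C3-C9 with a bond order of 1.52 and N4-C3 with a bond order of 1.33. Around the nitrogens, it has C6-N1 with a bond order of 2.07 and N4-N1 with a bond order of 1.32.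

Now the two carbons that meet. The methylene end starts with a charge of -0.39 e on C9 at the reactant end of the path, and then has a charge of -0.39 e on C9 at the transition state. Its partner shows a charge of 0.00 e on C6 at the reactant end of the path, and then a charge of 0.07 e on C6 at the transition state.

Where does this point lie between the two ends? This is an early transition state, and the path has a single stage.

That leaves the energy. How high is the climb, and where does the step end? Energies are given in electronic energy with zero-point energy at ωB97M-V/def2-TZVP//B3LYP-D3(BJ)/def2-SVP in the gas phase, unless something else is named, and a barrier is counted from the reactant at its lowest located minimum. The climb comes out as a barrier in electronic energy with zero-point energy above the reactant at its lowest located minimum at ωB97M-V/def2-TZVP//B3LYP-D3(BJ)/def2-SVP in the gas phase that comes to 13.9 kcal/mol. Ring closure ends the step with a reaction energy of -49.6 kcal/mol in electronic energy with zero-point energy between the separate, relaxed molecules of the two sides at ωB97M-V/def2-TZVP//B3LYP-D3(BJ)/def2-SVP in the gas phase.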